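Two reactions stand side by side: `CO[C@@H:5]1[C:6](=O)[CH:9]=[C:1]1O[Si](C)(C)C>>CO/[CH:5]=[C:1](/O[Si](C)(C)C)[CH:9]=[C:6]=O` and `CO[C@@H:5]1[C:6](=O)[CH:9]=[C:1]1c1cccnc1>>CO/[CH:5]=[C:1](/c1cccnc1)[CH:9]=[C:6]=O`.

The pair shown is made of two reactions of a single class: from left to right as drawn, an electrocyclic ring opening of a cyclobutenone to a vinylketene each time.

The trimethylsiloxy member and the 3-pyridyl member differ in one group, the one on C1: in the trimethylsiloxy member a trimethylsiloxy group, joined to C1 through its oxygen, and in the 3-pyridyl member a 3-pyridyl group, joined to C1 through a ring carbon. On the left-hand side of each reaction stands one molecule, a four-membered ring that holds a ketone carbonyl and a carbon-carbon double bond. Its ring atoms run C1, C5, C6, C9: C5 bears a methoxy group and a hydrogen, C6 the carbonyl oxygen, C9 a hydrogen, and C1 is double-bonded to C9. On the right-hand side stands one open-chain molecule, with a ketene at its C6 end. In both reactions C6-C5 breaks, and the ring is gone. C6-C9 rises to a double bond, C1-C5 rises to a double bond, and C9-C1 drops to a single bond. On both sides the changed group sits directly on C1, an atom whose bonds to C5 and C9 change; C1 is next to C5, one end of the bond that breaks.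

At neither level is a structure relaxed again: reactants and products stand as optimised at B3LYP-D3(BJ)/def2-SVP; what is compared throughout is the electronic reaction energy in the gas phase; reaction energies are ranked with their signs, the more negative being the lower, and not ranked at 1.0 kcal/mol or less apart; one definition serves both members: right-hand side less left-hand side, taken between the reactant and the product, each at its lowest located minimum.

At B3LYP/def2-SVP the trimethylsiloxy member shows a reaction energy of 3.8 kcal/mol, the 3-pyridyl member one of -5.2 kcal/mol; the two differ by 9.0 kcal/mol, with the 3-pyridyl member the lower.

Taken at B3LYP-D3(BJ)/def2-SVP, the reaction energy is 3.7 kcal/mol in the trimethylsiloxy member's case and -4.4 kcal/mol in the 3-pyridyl member's: a difference of 8.1 kcal/mol, and the 3-pyridyl member lies lower.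

Run the 3-pyridyl member's reaction forwards and the trimethylsiloxy member's backwards, on paper: the energy of that exchange is the 3-pyridyl member's reaction energy less the trimethylsiloxy member's.

The step from B3LYP/def2-SVP to B3LYP-D3(BJ)/def2-SVP changes the reaction energy of the trimethylsiloxy member by -0.1 kcal/mol and that of the 3-pyridyl member by +0.8 kcal/mol; the difference between the two changes by 0.9 kcal/mol, from -9.0 kcal/mol to -8.1 kcal/mol.

For 350 pairs from 307 reactions of the class, this change of level shifts a reaction energy by 0.6 kcal/mol and the difference within a pair by 0.4 kcal/mol, median sizes; in eight pairs out of ten the difference changes by at most 0.8 kcal/mol; for the 253 pairs that can be ranked at B3LYP/def2-SVP, the ranking at B3LYP-D3(BJ)/def2-SVP is the same in 238, reversed in none and too close to call in 15; that count includes this pair.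

On a further pair from this class, estimate the difference at B3LYP-D3(BJ)/def2-SVP by the one at B3LYP/def2-SVP; eight times out of ten the two lie within 0.8 kcal/mol; of the 253 ranked pairs the ranking survives in 238; single reaction energies are shifted more, but less than twice as much: 0.6 kcal/mol against 0.4 kcal/mol in the median; the 0.8 kcal/mol reflects how the differences scatter, not how accurate either level is.

Held against that rule, this pair's difference changes by 0.9 kcal/mol, outside the rule's 0.8 kcal/mol; at B3LYP/def2-SVP as at B3LYP-D3(BJ)/def2-SVP, the lower reaction energy belongs to the 3-pyridyl member.

How often such an estimate holds was counted on some computed cases of the class; for further cases it may hold less often.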